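`FC(F)(F)O[C:8]1=[CH:2][C@@H:3]2O[C@H:6]1[CH:7]=[CH:1]2`

Two bonds have to break and none has to form, C3-C1 and C6-C7, in this reaction: `FC(F)(F)O[C:8]1=[CH:2][C@@H:3]2O[C@H:6]1[CH:7]=[CH:1]2>>FC(F)(F)O[c:8]1[cH:2][cH:3]o[cH:6]1.[CH:1]#[CH:7]`. The step drawn here, read from left to right, is a retro-Diels-Alder loss of an alkyne from a 7-oxanorbornadiene to a furan.

A sceptic reads the drawn atoms one at a time before trusting any account of this step. The reactant is a bicycle. C3 and C6 are its two bridgeheads, an oxygen atom links them, and two carbon bridges of two atoms each run between them, C2 with C8 on one side and C1 with C7 on the other. C8 carries the trifluoromethoxy group. C2-C8 and C7-C1 are the two drawn double bonds. The oxygen stands in two five-membered rings. Removing the bridge of C1 and C7 leaves the ring of C3, C2, C8, C6 and the oxygen, and that ring is the furan, with the trifluoromethoxy group still on C8. In that ring C3-C2 rises to a double bond, C8-C6 rises to a double bond, and C2-C8 drops to a single bond. C1 and C7 leave as the alkyne, and C7-C1 rises to a triple bond.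

The drawing settles which atoms are joined at each end, and that is all it settles. The rest has to be asked. How high is the barrier? Does the path run in one stage, or is there a resting place on it? Where along the path does the transition state lie? Do the two breaking bonds change together, or one after the other? And how does the energy of the products stand against that of the reactant?

Answers need agreed terms. The level is B3LYP-D3(BJ)/def2-SVP in the gas phase and the energies are given in electronic energy, unless something else is named; a barrier is counted from the minimum at the reactant end of the path. The two breaking bonds will be followed by length and by bond order, and bond orders are Wiberg bond orders in the IAO basis.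

The place to begin is the pair of breaking bonds on the reactant side of the stretch: at 2% of the stretch of the path in which the bonds change the electronic energy at B3LYP-D3(BJ)/def2-SVP in the gas phase is 5.2 kcal/mol above the minimum at the reactant end of the path, with C3-C1 at 1.69 Å (bond order 0.90), C6-C7 at 1.64 Å (0.91).

The next thing to ask for is the summit of the path. Its height comes out as a 37.2 kcal/mol barrier in electronic energy above the minimum at the reactant end of the path at B3LYP-D3(BJ)/def2-SVP in the gas phase, and beside it stands a 42.0 kcal/mol barrier in electronic energy above the minimum at the reactant end of the path at ωB97M-V/def2-TZVP//B3LYP-D3(BJ)/def2-SVP in the gas phase.

Is that the only summit, or does a second one wait further on? The path has a single stage.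

Where does the summit stand along the stretch? The transition state comes at 52% of the stretch of the path in which the bonds change. What kind of transition state does that make it? Judged by how far the bond changes have come, the transition state is late.

The two breaking bonds at that summit are the evidence to inspect next: at 52% of the stretch of the path in which the bonds change the electronic energy at B3LYP-D3(BJ)/def2-SVP in the gas phase is 37.2 kcal/mol above the minimum at the reactant end of the path, with C3-C1 at 2.19 Å (bond order 0.38), C6-C7 at 2.13 Å (0.40).

Now the question of order. At the transition state, C3-C1 and C6-C7 are about equally far along. A second check is the place on the stretch where each of the two bonds passes its midpoint. C3-C1 is half changed at 45% of the stretch of the path in which the bonds change, and C6-C7 is half changed at 46% of that stretch.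

One point beyond the summit remains to be inspected, and the pair of breaking bonds is again what to look at: at 95% of the stretch of the path in which the bonds change the electronic energy at B3LYP-D3(BJ)/def2-SVP in the gas phase is 23.0 kcal/mol above the minimum at the reactant end of the path, with C3-C1 at 2.61 Å (bond order 0.06), C6-C7 at 2.56 Å (0.06). The point at 95% of that stretch is not the path's end: its energy stands 11.3 kcal/mol above the minimum at the product end of the path. The calculation gives an 11.7 kcal/mol reaction energy in electronic energy between the minima at the two ends of the path at B3LYP-D3(BJ)/def2-SVP in the gas phase.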